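`[Ni:3](<-[C:1]1N(c2c(cc(C)cc2C)C)C=CN1c1c(C)cc(cc1C)C)([Cl:6])[CH2:5][CH2:4]c1ccc(Cl)c2c1NC(=O)/C2=N\N=C\c1cccc(OC)c1O`

Next to the metal I see ring carbon C1, chlorine Cl6 and chain carbon C5. C5 carries on to C4, and C4 carries a chlorinated aryl ring. I start from the drawing: `[Ni:3](<-[C:1]1N(c2c(cc(C)cc2C)C)C=CN1c1c(C)cc(cc1C)C)([Cl:6])[CH2:5][CH2:4]c1ccc(Cl)c2c1NC(=O)/C2=N\N=C\c1cccc(OC)c1O>>[NiH:3]<-1(<-[C:1]2N(C=CN2c2c(cc(cc2C)C)C)c2c(cc(C)cc2C)C)([Cl:6])<-[CH2:5]=[CH:4]1c1ccc(Cl)c2c1NC(/C2=N\N=C\c1c(O)c(ccc1)OC)=O`. Arrows mark ligand atoms that lend electrons to the metal, and neighbouring carbons with arrows are held side-on as one unit. The step is the loss of a beta hydrogen from a nickel alkyl to the metal. At the start Ni3 bears a dimesityl imidazolylidene carbene and chloride. Both energies and geometries come from OrbMol v2 (a neural network potential). Now I look past the drawing. At the start H4 and C4 are held by Ni3 in an agostic contact, which the drawing does not show. By the drawing, Ni3-H4 forms while C4-H4 breaks; C4 joins Ni3 as part of the bound alkene. At the start C5 stands across Ni3 from C1, at the end the former H4 from Cl6; forms with the ligands rearranged were not examined. All three points were computed with paired spins, as a singlet.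

The forecaster saw the drawing, the kind of step, the method and a note on the starting form, but no number. The forecaster pictured a square-planar-like nickel centre whose open site was filled only by the C4-H4 bond. It judged that bond already stretched, so H4 needed only a short slide onto the metal while C5-C4 tightened toward a double bond. It reasoned that nickel with such a contact usually has a shallow surface for this motion, which pointed to a small barrier. The benzylic position of C4 seemed to weaken C4-H4, and the new alkene gained conjugation with the aryl ring, helping the saddle point and the end form alike. The mesityl wings crowded the metal but seemed to change little along so short a path. The forecaster reasoned that a carbon-hydrogen bond and a nickel-carbon bond were being traded for a nickel-hydrogen bond and a held alkene, and that the aryl-bearing carbon held on less tightly, so it expected the end form modestly uphill. It therefore judged the saddle point late, with Ni3-H4 almost finished.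

I take the geometry first. Before the step C4-H4 is 1.23 Å. Before the step Ni3-C4 measures 2.11 Å. Ni3-H4 is 1.60 Å before the step, 1.44 Å at the transition state and 1.43 Å after the step. The guess for Ni3-H4 in the transition structure, 1.48 Å, was 0.04 Å too long. Then I walk through the other bonds around the metal. C5-C4 reads 1.39 Å at the saddle point, against 1.47 Å before the step and 1.36 Å after the step. Ni3-C5 is 1.89 Å before the step and 2.00 Å at the saddle point. Ni3-C1 is 1.95 Å before the step, 1.90 Å at the transition state and 1.87 Å after the step. Ni3-Cl6 is 2.23 Å in the transition structure, against 2.18 Å before the step and 2.26 Å after the step. The saddle-point length of C4-H4 is left out, as the method fixes it less well.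

Now I turn to the energies. OrbMol v2 aims to copy ωB97M-V/def2-TZVPD; a small network trained at this level on like steps corrected the electronic energies. Electronic energies include no zero-point energy, while a hydrogen moves in this step. Gas-phase electronic energy is meant, measured from the first minimum. The step carries a 2.2 kcal/mol barrier. The barrier belongs to one starting conformer. Counted from the start, the final form is 1.0 kcal/mol higher. I hold the forecast against these figures. For the barrier the guess stood at 6.5 kcal/mol, 4.3 kcal/mol too high. For the end minus the start the guess came to 4.0 kcal/mol, 3.0 kcal/mol too high. I end on the margin for the way this step can run. One barrier of the step, forward or back, lies near the error of the method. Counting zero-point energy, less than one kcal/mol is left of the reverse barrier.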